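I start from the bonds in `C[C:1](=[S:2])[O:5][c:4]1ccccc1[N+](=O)[O-]>>C[C:1]([S:2][c:4]1ccccc1[N+](=O)[O-])=[O:5]`: C4-S2 forms and C4-O5 breaks. C4 is the ring carbon that changes partner, and the nitro group sits on the ring carbon next to it. Around C1, O5-C1 rises to a double bond and C1-S2 drops to a single bond. C1 keeps its methyl group.

As drawn, from left to right, this step is a 1,3 shift of an aryl group from oxygen to sulfur in O-aryl thiono compounds.

How high is the saddle point between these two structures? And what becomes of that height when I change what I count? I take the kind of energy, then the level, then the surrounding continuum. I fix the convention before any number: the level is ωB97M-V/def2-TZVP//B3LYP-D3(BJ)/def2-SVP in the gas phase, the energies are given in electronic energy and a barrier is counted from the reactant at its lowest located minimum, unless something else is named. The calculation gives a barrier of 37.4 kcal/mol above the reactant at its lowest located minimum, in electronic energy at ωB97M-V/def2-TZVP//B3LYP-D3(BJ)/def2-SVP in the gas phase.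

That is the bare electronic energy. Now I walk through the other kinds, one at a time, with the same saddle point and the same reactant. Zero-point energy goes on next, and the climb comes out as a barrier of 35.8 kcal/mol above the reactant at its lowest located minimum, in electronic energy with zero-point energy at ωB97M-V/def2-TZVP//B3LYP-D3(BJ)/def2-SVP in the gas phase. Enthalpy is the next kind, and I write down a barrier of 35.7 kcal/mol above the reactant at its lowest located minimum, in enthalpy at ωB97M-V/def2-TZVP//B3LYP-D3(BJ)/def2-SVP in the gas phase. Free energy comes after it, with a barrier of 36.7 kcal/mol above the reactant at its lowest located minimum, in free energy (harmonic, 1 atm) at ωB97M-V/def2-TZVP//B3LYP-D3(BJ)/def2-SVP in the gas phase.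

Which free energy, though? Two choices remain open: the low modes and the standard state. The treatment of low modes after Grimme places each vibration's entropy between that of a harmonic oscillator and that of a free rotor, closer to the rotor the softer the vibration, and it leaves zero-point energy and enthalpy harmonic. With that treatment in place, I note a barrier of 36.1 kcal/mol above the reactant at its lowest located minimum, in free energy (low modes after Grimme, 1 atm) at ωB97M-V/def2-TZVP//B3LYP-D3(BJ)/def2-SVP in the gas phase.

Now the standard state. The harmonic treatment gives a barrier of 36.7 kcal/mol above the reactant at its lowest located minimum, in free energy (harmonic, 1 M) at ωB97M-V/def2-TZVP//B3LYP-D3(BJ)/def2-SVP in the gas phase. The low-mode treatment gives a barrier of 36.1 kcal/mol above the reactant at its lowest located minimum, in free energy (low modes after Grimme, 1 M) at ωB97M-V/def2-TZVP//B3LYP-D3(BJ)/def2-SVP in the gas phase.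

Next I keep the structures and ask how the number depends on the method. Level after level on the same structures (the saddle point and the minima on both sides, from B3LYP-D3(BJ)/def2-SVP), the barrier in electronic energy above the reactant at its lowest located minimum in the gas phase reads 36.5 kcal/mol at B3LYP-D3(BJ)/def2-SVP, 39.4 kcal/mol at M06-2X/6-311+G(d,p), 35.7 kcal/mol at PBE0-D3(BJ)/def2-SVP, 39.2 kcal/mol at ωB97X-D/def2-SVP and 37.4 kcal/mol at ωB97M-V/def2-TZVP. I go through the comparisons with the geometry's own level one at a time. Set against B3LYP-D3(BJ)/def2-SVP, M06-2X/6-311+G(d,p)//B3LYP-D3(BJ)/def2-SVP raises the barrier, counted from the reactant at its lowest located minimum, by 2.9 kcal/mol; both barriers are in electronic energy in the gas phase. On to the next one. Set against B3LYP-D3(BJ)/def2-SVP, ωB97X-D/def2-SVP//B3LYP-D3(BJ)/def2-SVP raises the barrier, counted from the reactant at its lowest located minimum, by 2.7 kcal/mol; both barriers are in electronic energy in the gas phase. One comparison remains. Set against B3LYP-D3(BJ)/def2-SVP, PBE0-D3(BJ)/def2-SVP//B3LYP-D3(BJ)/def2-SVP moves the barrier, counted from the reactant at its lowest located minimum, by 0.8 kcal/mol: the two values count as about the same; both barriers are in electronic energy in the gas phase.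

The last question is the surroundings. Four continuum settings remain, two for each solvent. I begin with the polar-named pair of settings for the first solvent. The barrier, counted from the reactant at its lowest located minimum, moves by 0.9 kcal/mol on the way from the gas phase into a conductor-like polarizable continuum model of acetonitrile, at B3LYP-D3(BJ)/def2-SVP, in electronic energy: the two values count as about the same. The barrier, counted from the reactant at its lowest located minimum, moves by 0.6 kcal/mol on the way from the gas phase into the SMD (solvation model based on density) continuum model of acetonitrile, at B3LYP-D3(BJ)/def2-SVP, in electronic energy: the two values count as about the same. The second solvent gets the same two models. The barrier, counted from the reactant at its lowest located minimum, moves by 0.5 kcal/mol on the way from the gas phase into a conductor-like polarizable continuum model of toluene, at B3LYP-D3(BJ)/def2-SVP, in electronic energy: the two values count as about the same. The barrier, counted from the reactant at its lowest located minimum, moves by 0.2 kcal/mol on the way from the gas phase into the SMD (solvation model based on density) continuum model of toluene, at B3LYP-D3(BJ)/def2-SVP, in electronic energy: the two values count as about the same.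

Where does the step lead? I get a -10.0 kcal/mol reaction energy between the minima at the two ends of the path, in electronic energy at B3LYP-D3(BJ)/def2-SVP in the gas phase. The path closes with a -11.3 kcal/mol reaction energy between the minima at the two ends of the path, in electronic energy at ωB97M-V/def2-TZVP//B3LYP-D3(BJ)/def2-SVP in the gas phase.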